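Student: The same two molecules can join in two orientations, so which bonds does each orientation make, and how do the two transition states differ?

Tutor: Let us begin with the structures as drawn. The three-atom partner is `[CH:5]#[N+:1][O-:2]`: a carbon C5 that bears one hydrogen, a nitrogen N1 with a formal positive charge, and an oxygen O2 with a formal negative charge. The other partner is `O=C1CC[CH:4]=[C:3]1Br`, a five-membered ring ketone whose double bond joins C4 and C3. C3 carries the bromine and is bonded directly to the carbonyl carbon. C4 carries a hydrogen and is bonded to a methylene group of the ring. The two ends of the double bond are therefore different, and so are the two ends of the three-atom partner.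

That gives the fork. On path 1, `[CH:5]#[N+:1][O-:2].O=C1CC[CH:4]=[C:3]1Br>>O=C1CC[C@@H:4]2[CH:5]=[N:1][O:2][C@:3]12Br`, C5-C4 forms and O2-C3 forms, which puts the oxygen on the carbon that bears bromine; the product is `O=C1CC[C@@H]2C=NO[C@]12Br`. On path 2, `[CH:5]#[N+:1][O-:2].O=C1CC[CH:4]=[C:3]1Br>>O=C1CC[C@H:4]2[O:2][N:1]=[CH:5][C@@:3]12Br`, C5-C3 forms and O2-C4 forms, which puts the carbon end on the brominated carbon; the product is `O=C1CC[C@H]2ON=C[C@@]12Br`. In each path the reacting atoms form a ring of five atoms at the transition state.

Three questions are open. How far apart are the bonding atoms at each saddle point? Which of the two new bonds has come further? How high is each barrier?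

Take path 1. The optimised saddle point has 2.09 Å for C5-C4 and 2.53 Å for O2-C3 at the transition state of path 1. To speak of progress we need a convention: bond orders are Wiberg bond orders in the IAO basis, at B3LYP-D3(BJ)/def2-SVP. By that count, C5-C4 has covered 36% of the way to its product bond order at the transition state of path 1, while O2-C3 has covered 16% of the way to its product bond order. As for the sequence, at the transition state of path 1, O2-C3 is less advanced than C5-C4.

Now path 2. Its saddle point shows 2.17 Å for C5-C3 and 2.23 Å for O2-C4 at the transition state of path 2. Here C5-C3 has covered 31% of the way to its product bond order, and O2-C4 has covered 29% of the way to its product bond order. In the calculation, C5-C3 and O2-C4 are about equally far along at the transition state of path 2. On the position along the way, the transition state is early in both paths.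

Next come the energies, and again a convention is needed: barriers are counted from the separated molecules; unless something else is named they are given in electronic energy, in the gas phase, at ωB97M-V/def2-TZVP//B3LYP-D3(BJ)/def2-SVP. For the two orientations the calculation finds that going from path 1 to path 2 lowers the barrier in electronic energy above the separated molecules at ωB97M-V/def2-TZVP//B3LYP-D3(BJ)/def2-SVP in the gas phase by 1.9 kcal/mol, from 16.1 kcal/mol to 14.2 kcal/mol. The verdict is that path 2 is favoured over path 1, of the paths computed.

What about the product sides? Computed for both, the reaction energy in electronic energy between the separate, relaxed molecules of the two sides at ωB97M-V/def2-TZVP//B3LYP-D3(BJ)/def2-SVP in the gas phase on path 2, -44.0 kcal/mol, is lower than that on path 1, -42.7 kcal/mol.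

One more question remains: what do the barriers look like at the level of the geometries themselves? There, the barrier in electronic energy above the separated molecules at B3LYP-D3(BJ)/def2-SVP in the gas phase on path 1, 10.3 kcal/mol, and that on path 2, 10.3 kcal/mol, are about the same.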